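Hydrogen alone sits on the two ends of `[CH:5]#[N+:1][NH-:8]`: C5 carries one hydrogen, N8 carries one, and N1 between them carries none. No carbon substituent stands anywhere on this three-atom chain. C5 is triple-bonded to N1, N1 bears the formal positive charge, and N8, singly bonded to N1, bears the formal negative charge. The alkene `CCC[CH:6]=[CH2:3]` is substituted at one end only: a propyl group sits on C6, and C3 is a bare methylene end. The two ends of its double bond are therefore different, and the drawn product tells which end meets which atom of the chain.

That product is `CCC[C@@H:6]1[NH:8][N:1]=[CH:5][CH2:3]1`. Its ring holds five atoms, in the order C6, N8, N1, C5 and C3. Two new bonds close it. C5-C3 forms between the carbon that held the triple bond and the methylene end of the alkene, and N8-C6 forms between the negatively charged nitrogen and the carbon that bears the propyl group. The propyl group thus ends up on a ring carbon next to N8, which keeps its hydrogen, and C3 becomes a ring methylene between C6 and C5. N1 and N8 stay neighbours in the ring. C6 now carries a hydrogen, the propyl group, C3 and N8, four different substituents, and the product is drawn with one configuration there. Every atom of the product is neutral as drawn, so the formal charges of the chain are gone.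

Each number in a solvent rests on single points at the gas-phase geometries, in electronic energy at B3LYP-D3(BJ)/def2-SVP, and is set against the gas phase; the barrier is counted from the complex of the two partners; up to 0.5 kcal/mol counts as about the same.

The structure at the top of this step is a saddle point at which the reacting atoms form a ring of five atoms.

The calculation gives the step a barrier of 10.3 kcal/mol in the gas phase.

In acetonitrile the conductor-like model raises the barrier by 1.2 kcal/mol and SMD raises it by 0.5 kcal/mol: the second counts as about the same as in the gas phase.

In toluene the conductor-like model raises the barrier by 0.6 kcal/mol and SMD raises it by 0.1 kcal/mol: the second counts as about the same as in the gas phase.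

Acetonitrile leaves the barrier 0.6 kcal/mol above where toluene leaves it, both in the conductor-like model.

Charges are IAO charges.

The labelled atoms are C5, N1 and N8 of the three-atom chain and C3 and C6 of the alkene, and at them C5-C3 and N8-C6 form, C5-N1 drops to a double bond and C3-C6 drops to a single bond.

The labelled atoms bear 0.22 e less charge, whatever its sign, at the transition state than at the reactant end of the path.

In every 100 steps computed alike whose labelled atoms bear over 0.10 e less charge, signs aside, at the transition state, acetonitrile in the conductor-like model lowers the barrier in 31, raises it in 33 and leaves it about the same in 36: this step belongs to the 33 with the higher barrier; in SMD acetonitrile leaves this step's barrier about the same.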